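Start with me at the reactant end of the path, before any bond has started to change. Here is the whole reaction, with labels on the reacting atoms: `N#C[C:5]1=[CH:4][C@H:6]([SiH3:3])[CH:1]=[CH:8]1>>N#C[C:5]1=[CH:8][C@@H:1]([SiH3:3])[CH:6]=[CH:4]1`.

Read the left-hand side first. You are looking at a five-membered carbon ring. Which atom carries the silyl group? C6 does, and that silicon is Si3. What else is C6 bonded to? C4, C1 and one hydrogen. And the cyano group? It stands on C5. Which ring bonds are drawn double? C5-C4 and C1-C8.

Now read the right-hand side in the same way. Where is the silyl group? On C1. Where is the cyano group? Still on C5. Which ring bonds are drawn double there? C8-C5 and C6-C4.

The step drawn here, read from left to right, is a [1,5]-sigmatropic shift of a silyl group around a cyclopentadiene ring.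

The two sides of this step are mirror images of one molecule, which a drawing without stereo marks does not show: the step is degenerate.

So which bonds are at stake? Compare the two drawings and you can say it yourself. Si3-C1 forms and Si3-C6 breaks. In the ring, C6-C4 rises to a double bond and C8-C5 rises to a double bond. C1-C8 drops to a single bond and C5-C4 drops to a single bond.

Before we walk along the path, you need two conventions. For the energies ahead, unless something else is named, an energy here is an electronic energy at B3LYP-D3(BJ)/def2-SVP in the gas phase and a barrier is counted from the minimum at the reactant end of the path. For the bonds, bond orders are Wiberg bond orders in the IAO basis.

Now put your eye on Si3 and its two ring neighbours, C1 and C6. At 24% of the stretch of the path in which the bonds change, the electronic energy at B3LYP-D3(BJ)/def2-SVP in the gas phase is 7.0 kcal/mol above the minimum at the reactant end of the path, with Si3-C1 at 2.41 Å (bond order 0.14), Si3-C6 at 1.99 Å (0.69).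

Stay with the same three atoms, and ask yourself this. Where does the transition state lie on that stretch? 50% of the stretch of the path in which the bonds change lies before the transition state.

And how do the two bonds stand at that saddle point: early, central or late? At the transition state the two forming and breaking bonds stand, on average, at 50% of their change in bond order; under 40% counts as early and over 60% as late, so it is central; the per cent of the stretch measures something else, the place on the way.

How high is that saddle point, then? For the climb, the calculation gives a barrier that comes to 13.6 kcal/mol in electronic energy above the minimum at the reactant end of the path at B3LYP-D3(BJ)/def2-SVP in the gas phase. Beside it stands a barrier that comes to 12.0 kcal/mol in electronic energy above the minimum at the reactant end of the path at ωB97M-V/def2-TZVP//B3LYP-D3(BJ)/def2-SVP in the gas phase.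

What about the shape of the change? Along the path the bonds change in one stage.

Go back now to Si3, and look once more at C1 and C6. At 100% of the stretch of the path in which the bonds change, the electronic energy at B3LYP-D3(BJ)/def2-SVP in the gas phase is 1.8 kcal/mol above the minimum at the reactant end of the path, with Si3-C1 at 1.95 Å (bond order 0.75), Si3-C6 at 2.60 Å (0.07).

The calculation finds a reaction energy of 0.0 kcal/mol in electronic energy between the minima at the two ends of the path at B3LYP-D3(BJ)/def2-SVP in the gas phase.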